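The methoxy member: `CC(C)[C:6]#[N+:9][O-:5].CO[C:7]#[CH:4]>>CO[c:7]1[o:5][n:9][c:6](C(C)C)[cH:4]1`. The 2-thienyl member: `CC(C)[C:6]#[N+:9][O-:5].c1csc([C:7]#[CH:4])c1>>CC(C)[c:6]1[n:9][o:5][c:7](-c2cccs2)[cH:4]1`. The two reactions drawn here belong to one class: read from left to right, each is a 1,3-dipolar cycloaddition of a nitrile oxide to an alkyne.

The single change between the two structures is the group on C7: the methoxy member carries a methoxy group there, joined through its oxygen, and the 2-thienyl member carries a 2-thienyl group, a five-membered sulfur ring joined through the ring carbon next to sulfur. Everything else in the two drawings is shared. The dipole in both is isopropyl nitrile oxide, with the isopropyl group on C6, C6 triply bonded to a positively charged N9, and N9 bonded to a negatively charged O5. The partner in both is a terminal alkyne whose C4 carries hydrogen and whose C7 carries the changed group. Two bonds form, C6-C4 and O5-C7, and none breaks as drawn. The changed group sits directly on C7, an atom that takes one of the new bonds. Each product is an isoxazole, a ring of five atoms running O5, N9, C6, C4, C7, with the isopropyl group on C6, hydrogen on C4, and the methoxy group or the 2-thienyl group on C7. C6-N9 and C4-C7, triple bonds in the reactants, stand in that ring as ring bonds.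

Each structure is the one optimised in the gas phase, with the solvent model added by a single-point calculation; the kind of energy and the level stay the same throughout: electronic energy, at B3LYP-D3(BJ)/def2-SVP; both members' barriers are counted from the separated molecules; a gap is called only where it is larger than 1.0 kcal/mol. In the gas phase the calculation gives 7.8 kcal/mol for the methoxy member and 9.6 kcal/mol for the 2-thienyl member; the gap is 1.8 kcal/mol, and the lower barrier is the methoxy member's. The methoxy member's barrier stands at 10.3 kcal/mol and the 2-thienyl member's at 10.8 kcal/mol in a conductor-like polarizable continuum model of acetonitrile: the two lie 0.5 kcal/mol apart, too close to call. With the change of medium the methoxy member's barrier moves by +2.5 kcal/mol and the 2-thienyl member's by +1.2 kcal/mol: the gap (the 2-thienyl member's barrier less the methoxy member's) goes from +1.8 kcal/mol to +0.5 kcal/mol and so moves by 1.3 kcal/mol. With 244 pairs of 171 reactions of this class counted, barriers move by 2.0 kcal/mol in the median, gaps by 0.4 kcal/mol, each taken without its sign; in eight of ten pairs the gap moves by 0.9 kcal/mol at most; of the 130 pairs whose gap is called in the gas phase, the order in the conductor-like model of acetonitrile is the same in 107, the reverse in none and too close to call in 23; this pair is among those counted. With a further pair of the class in view, the gap in the conductor-like model of acetonitrile is usually found within 0.9 kcal/mol of the gap in the gas phase; against a gap's 0.4 kcal/mol, a barrier's own median move is 2.0 kcal/mol: twice as much or more; how true the continuum model is lies outside these numbers. This pair's gap moves by 1.3 kcal/mol, beyond the allowance of 0.9 kcal/mol; the pair's order, called in the gas phase, comes too close to call in the conductor-like model of acetonitrile.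

How often such an estimate holds was counted on some computed cases of the class; for further cases it may hold less often.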